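In `C(C)(c1cc2CC[C@@H]3[C@@]4(C(=O)OC[C@]3(CCC4)C)c2[c:1]c1OC[CH:3]=[CH2:8])C>>c12c(cc3CC[C@@H]4[C@]5(CCC[C@]4(C)COC5=O)c3[c:1]2[CH2:8][CH:3]CO1)C(C)C`, the aryl carbon C1 bears the unpaired electron. One ring neighbour of C1 carries the ether oxygen, and the other carries a quaternary ring carbon. The isopropyl group stands on the ring carbon next to the oxygen-bearing one, two ring positions from C1. From the ether oxygen, a methylene group leads to C3, and C3 is double-bonded to the terminal methylene carbon C8. This is a six-membered ring closure by an aryl radical onto an allyl group. As drawn, C1 bonds to the terminal alkene carbon, C8, and C3 stays outside the new bond. The new bond is C8-C1. No bond breaks, C8-C3 falls to a single bond, and the product as drawn carries the unpaired electron on C3. What lengths do these two bonds have in each structure? The alkene of the reactant shows a C8-C3 distance of 1.32 Å at the path's reactant end. The computed saddle point has C8-C1 of length 2.27 Å in the transition structure and C8-C3 measuring 1.35 Å at the saddle point. The product structure has a C8-C1 length of 1.52 Å at the path's product end and C8-C3 measuring 1.49 Å at the product end. How high does the barrier lie, and what reaction energy does the step have? The geometries and energies were produced by a neural network potential named OrbMol v2. For the energies, numbers mean gas-phase electronic energy, counted from the minimum at the start of the path. The calculation yields a barrier that comes to 7.2 kcal/mol. For the whole step, it gives a reaction energy of -30.9 kcal/mol from start to end of the path. The path began from one starting conformer. The potential mimics ωB97M-V with def2-TZVPD.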